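In `C[B-:5](C)([CH2:9][CH:6]=[CH2:3])[N+:7](C)=[CH2:1]` boron B5 carries two methyl groups and an allyl group, bonded through its methylene carbon C9, and its neighbour N7 carries a methyl group and a double bond to the methylene carbon C1. B5 bears the formal negative charge, N7 the formal positive one. The step as drawn is `C[B-:5](C)([CH2:9][CH:6]=[CH2:3])[N+:7](C)=[CH2:1]>>C[B:5](C)[N:7](C)[CH2:1][CH2:3][CH:6]=[CH2:9]`. The step drawn here, read from left to right, is a transfer of the allyl group from boron to the imine carbon within the adduct of an allylborane with an imine, over a ring of six, giving an aminoborane. The other end of the allyl group, the methylene carbon C3, is the atom that meets C1: C3-C1 forms. C9-B5 breaks. C3-C6 drops to a single bond, C6-C9 rises to a double bond, and N7-C1 drops to a single bond. New in the product, `[CH2:9]=[CH:6][CH2:3][CH2:1][N:7](C)[B:5](C)C`, is a butenyl chain on N7 through C1; boron has three bonds, and the formal charges are gone. At the saddle point the reacting atoms form a ring of six atoms, a boat. Gas phase, electronic energies, barriers from the reactant at its lowest located minimum; the geometries come from B3LYP-D3(BJ)/def2-SVP. +0.8 kcal/mol: by so much this step's barrier moves from B3LYP-D3(BJ)/def2-SVP, 8.4 kcal/mol, to B3LYP-D3(BJ)/def2-TZVP, 9.2 kcal/mol. In its class, 192 steps computed alike, the same change comes to +1.4 kcal/mol in the median and to between +1.0 kcal/mol and +1.9 kcal/mol in eight of ten: this step lies under the lower end of that span. What carries over to a next step computed alike is the barrier at B3LYP-D3(BJ)/def2-SVP plus the class's median, with an allowance of 0.5 kcal/mol, as an estimate of the barrier at B3LYP-D3(BJ)/def2-TZVP: for eight of ten or more of the counted steps the allowance was enough. With nothing added this step's barriers at B3LYP-D3(BJ)/def2-SVP and at B3LYP-D3(BJ)/def2-TZVP lie 0.8 kcal/mol apart; once the median is added the distance is 0.6 kcal/mol (the sum: 9.8 kcal/mol): outside the allowance. This step belongs to the 192 steps counted.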